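Do the two new bonds of this step arrive as a pair, or does one of them carry the saddle point alone?

The step as drawn: `CC(=O)[C:8](C(C)=O)=[S+:7][O-:5].CS[CH:2]=[CH2:4]>>CS[C@H:2]1[O:5][S:7][C:8](C(C)=O)(C(C)=O)[CH2:4]1`. As drawn, from left to right, this step is a 1,3-dipolar cycloaddition of a sulfine (a thiocarbonyl oxide) to an alkene. Partner A is `CC(=O)[C:8](=[S+:7][O-:5])C(C)=O`, which bears O5, S7 and C8, and partner B is `[CH2:4]=[CH:2]SC`, which bears C2 and C4.

Reading the drawing: C8 carries two acetyl groups and is double-bonded to S7, which has the formal plus charge. S7 is joined to O5, which has the formal minus charge. On the other molecule, C2 bears the methylthio group and C4 is the methylene end. Two bonds form, C8-C4 and O5-C2, and the product holds a five-membered ring running C2, O5, S7, C8, C4. C8-S7 drops to a single bond, and C4-C2 drops to a single bond. S7-O5 is drawn single on both sides of the arrow.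

Open points for later me: which partner gives electrons, how far each new bond has come at the saddle point, how high the climb is, and where the step ends.

Which way do the electrons go? The gap from the HOMO of partner A to the LUMO of partner B at B3LYP-D3(BJ)/def2-SVP, 7.5 eV, is larger than the gap from the HOMO of partner B to the LUMO of partner A at B3LYP-D3(BJ)/def2-SVP, 2.0 eV. Charges are IAO charges and bond orders are Wiberg bond orders in the IAO basis, at B3LYP-D3(BJ)/def2-SVP. Looking at actual charge, partner B has given up 0.32 e of charge at the transition state. Where does it show up on partner A? For the oxygen, compare O5 with a charge of -0.76 e at the reactant end of the path with O5 with a charge of -0.82 e at the transition state. For the carbon end, compare C8 with a charge of -0.35 e at the reactant end of the path with C8 with a charge of -0.25 e at the transition state.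

Now the geometry. The transition state is the endo one, with methylthio as the reference group, and its reacting atoms form a ring of five. The optimised structure has lengths of 1.96 Å for C8-C4 and 3.03 Å for O5-C2. Compare C8-C4 measuring 1.54 Å at the product end of the path and O5-C2 measuring 1.42 Å.

Which new bond has come further? The bond order of O5-C2 at the transition state, 0.12, is smaller than that of C8-C4, 0.52. C8-C4 has made 51% of its change in bond order at the transition state, while O5-C2 has made 13% of its change in bond order. The two drawn double bonds show a C8-S7 bond order of 1.14 and a C4-C2 bond order of 1.42, and the bond between sulfur and oxygen shows an S7-O5 bond order of 1.14.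

Back to the opening question. Along the path O5-C2 lags behind C8-C4. The saddle has a single imaginary frequency of 429i cm-1, and C8-C4 makes up 99% of the stretching of the two forming bonds in the imaginary mode. The path runs in two stages through a single transition state, with no minimum between them.

Where does the saddle point lie between the two ends of the path? The saddle point is early.

Last, the heights. Energies are given in enthalpy at ωB97M-V/def2-TZVP//B3LYP-D3(BJ)/def2-SVP in the gas phase and a barrier is counted from the separated molecules, unless something else is named. The climb comes out as a 10.0 kcal/mol barrier in enthalpy above the separated molecules at ωB97M-V/def2-TZVP//B3LYP-D3(BJ)/def2-SVP in the gas phase. The step ends with a -36.8 kcal/mol reaction energy in enthalpy between the separate, relaxed molecules of the two sides at ωB97M-V/def2-TZVP//B3LYP-D3(BJ)/def2-SVP in the gas phase.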